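What can be read off the drawing before any energy is asked for? The diene `[CH2:8]=[CH:7][C:5](=[CH2:6])F` carries a fluorine on the inner carbon C5, between the methylene end C6 and the vinyl carbons C7 and C8. The quinone `O=C1C=CC(=O)[C:2](F)=[CH:4]1` carries a fluorine on C2, and each of C2 and C4 sits next to a carbonyl group. C8-C2 forms and C6-C4 forms. C7-C5 rises to a double bond, while C8-C7, C5-C6 and C2-C4 each drop to a single bond. At the saddle point the reacting atoms make a ring of six, in the exo shape.

How high should the climb be? The forecaster reasoned that two carbonyl groups flanking the reacting double bond would make the quinone electron-poor and keep the barrier low. It reasoned that the fluorine on C2 would help and hinder in roughly equal measure. The fluorine on C5 was expected to matter only slightly. For the reaction energy the forecaster argued that two pi bonds would be traded for two single bonds, and that fluorine passing from a trigonal to a tetrahedral carbon would add stabilisation.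

A barrier means nothing until its convention is fixed: barriers are counted from the separated molecules; unless something else is named they are given in electronic energy, in the gas phase, at ωB97M-V/def2-TZVP//B3LYP-D3(BJ)/def2-SVP. With that settled, the saddle point has a barrier in electronic energy above the separated molecules at ωB97M-V/def2-TZVP//B3LYP-D3(BJ)/def2-SVP in the gas phase that comes to 19.5 kcal/mol. On the height, the blind forecast of 16.0 kcal/mol for the barrier in electronic energy above the separated molecules at ωB97M-V/def2-TZVP//B3LYP-D3(BJ)/def2-SVP in the gas phase was 3.5 kcal/mol too low. The blind forecast of -33.0 kcal/mol for the reaction energy in electronic energy between the separate, relaxed molecules of the two sides at ωB97M-V/def2-TZVP//B3LYP-D3(BJ)/def2-SVP in the gas phase was 12.9 kcal/mol too high.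

What does each further kind of energy do to the same saddle point? To begin, going from electronic energy to electronic energy with zero-point energy at B3LYP-D3(BJ)/def2-SVP in the gas phase raises the barrier, counted from the separated molecules, by 1.2 kcal/mol. Next, going from electronic energy to enthalpy at B3LYP-D3(BJ)/def2-SVP in the gas phase moves the barrier, counted from the separated molecules, by 0.6 kcal/mol, which counts as about the same. With the thermal terms complete, going from electronic energy to free energy (harmonic, 1 atm) at B3LYP-D3(BJ)/def2-SVP in the gas phase raises the barrier, counted from the separated molecules, by 14.7 kcal/mol. Soft vibrations need a decision of their own. In the treatment after Grimme each vibration's entropy lies between that of a harmonic oscillator and that of a free rotor, closer to the rotor the softer the vibration, while zero-point energy and enthalpy stay harmonic. Under that treatment, going from electronic energy to free energy (low modes after Grimme, 1 atm) at B3LYP-D3(BJ)/def2-SVP in the gas phase raises the barrier, counted from the separated molecules, by 15.1 kcal/mol.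

What do other levels say on the same geometries? Side by side, with the saddle point and the minima on both sides kept as optimised at B3LYP-D3(BJ)/def2-SVP, the barrier in electronic energy above the separated molecules in the gas phase comes to 13.3 kcal/mol at B3LYP-D3(BJ)/def2-SVP, 12.9 kcal/mol at B3LYP-D3(BJ)/6-31G(d), 18.8 kcal/mol at M06-2X/def2-TZVP, 18.5 kcal/mol at ωB97X-D/6-311+G(d,p) and 19.5 kcal/mol at ωB97M-V/def2-TZVP.

Which standard state is meant remains to be asked, and for the harmonic treatment the calculation yields a barrier in free energy (harmonic, 1 M) above the separated molecules at ωB97M-V/def2-TZVP//B3LYP-D3(BJ)/def2-SVP in the gas phase that comes to 32.2 kcal/mol.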